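`FC(F)(F)[C:4]#[N+:9][O-:7].CC[CH:8]=[S:3]>>CC[C@@H:8]1[O:7][N:9]=[C:4](C(F)(F)F)[S:3]1` and `[CH:4]#[N+:9][O-:7].CC[CH:8]=[S:3]>>CC[C@@H:8]1[O:7][N:9]=[CH:4][S:3]1`.

The pair shown is made of two reactions of a single class: each time, from left to right as drawn, a 1,3-dipolar cycloaddition of a nitrile oxide to a thiocarbonyl group.

Same in the trifluoromethyl member and the hydrogen member: the thiocarbonyl partner, with an ethyl group on C8 and a double bond between C8 and S3, and the labelled chain of the nitrile oxide, where C4 is triple-bonded to a positively charged N9 and N9 carries a negatively charged O7. Left-hand side, each time: these two separate molecules. Right-hand side, each time: one molecule, a five-membered ring running S3, C4, N9, O7, C8 and back to S3. New on the right in both: C4-S3 and O7-C8, two bonds that the left has nowhere. Gone in both: the triple bond of C4-N9, which is a double bond on the right, and the double bond of S3-C8, which drops to a single bond. The formal charges on N9 and O7 are gone as well. Now the one changed group. On C4 the trifluoromethyl member has a trifluoromethyl group and the hydrogen member has a hydrogen atom. That group sits on C4 on both sides, directly on an atom whose bonds change, and on the right C4 is the ring carbon between N9 and S3.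

For both members the reaction energy is taken between the separate, relaxed molecules of the two sides, right-hand side less left-hand side; which member has the lower, that is the more negative, reaction energy is said only for differences above 1.0 kcal/mol; the four reaction energies are computed at B3LYP-D3(BJ)/def2-SVP for the gas phase; the same structures, optimised at B3LYP-D3(BJ)/def2-SVP, are used for both kinds of energy, and the harmonic frequencies come from that level; in the free energies the temperature is 298.15 K and each molecule is an ideal gas at 1 atm; both reactions join two molecules into one; the entropy lost with the free motion of two molecules enters only the free energy, with a plus sign.

In electronic energy the reaction energy of the trifluoromethyl member is -46.5 kcal/mol and that of the hydrogen member -43.0 kcal/mol, so that the trifluoromethyl member lies 3.5 kcal/mol lower.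

In free energy, -28.4 kcal/mol is computed as the reaction energy of the trifluoromethyl member, -26.4 kcal/mol as that of the hydrogen member; the trifluoromethyl member's reaction energy is the lower of the two, by 2.0 kcal/mol.

Subtracting the trifluoromethyl member's reaction energy from the hydrogen member's gives the energy of a formal exchange: the hydrogen member's reaction forwards, the trifluoromethyl member's backwards.

From electronic energy to free energy, +18.1 kcal/mol is the shift of the trifluoromethyl member's reaction energy and +16.6 kcal/mol that of the hydrogen member's; the difference between the two changes by 1.5 kcal/mol, from +3.5 kcal/mol to +2.0 kcal/mol.

For this class the count runs over 83 pairs, which draw on 59 reactions: the median shift of a reaction energy is 16.4 kcal/mol in size, the median change of a difference 0.8 kcal/mol; eight in ten differences change by 1.0 kcal/mol or less; 55 pairs can be ranked in electronic energy, and in free energy the ranking is unchanged in 53, reversed in none and lost, as too close, in 2; this pair is one of the pairs counted for the class.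

For one more pair from the class, no correction is applied: the difference in electronic energy is taken over in free energy, and eight times out of ten that misses by 1.0 kcal/mol or less; of the 55 ranked pairs the ranking survives in 53; a difference changes by 0.8 kcal/mol in the median, a reaction energy on its own shifts by 16.4 kcal/mol: at least twice as much; the counts compare one setting with the other and give no verdict on the harmonic treatment.

In this pair the difference changes by 1.5 kcal/mol, outside the rule's 1.0 kcal/mol; the ranking is the same both times: the trifluoromethyl member lies lower in electronic energy and in free energy.

How often such an estimate holds was counted on some computed cases of the class; for further cases it may hold less often.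

On the same geometries the more reliable ωB97M-V/def2-TZVP gives electronic reaction energies of -54.4 kcal/mol for the trifluoromethyl member and -49.1 kcal/mol for the hydrogen member.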